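Which bonds have to be made and broken in `CC(C)C[C:6]1=[CH:1][CH2:8]N(C)[CH2:3]1>>CC(C)C[c:6]1[cH:1][cH:8]n(C)[cH:3]1.[H][H]`? As drawn, from left to right, this step is a loss of dihydrogen from a five-membered ring (a 1,4-elimination across the ring). You make one bond, H8-H3, and you break two, C8-H8 and C3-H3.

What is the starting molecule? It is a neutral five-membered ring of four carbons and one nitrogen, with one double bond, the one between C1 and C6. Walk round the ring and you meet C6, C1, C8, the nitrogen, C3, and then C6 again.

Where do the two departing hydrogens sit? C8 and C3 are the two ring carbons bonded to the nitrogen, and each is a methylene group: C8 carries H8 and one further hydrogen, and C3 carries H3 and one further hydrogen. H8 and H3 therefore stand on different carbons. One path round the ring from C8 to C3 passes through the nitrogen, the other through C1 and C6.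

What sits on the remaining ring atoms? The nitrogen carries a methyl group, C1 carries one hydrogen, and C6 carries an isobutyl group and no hydrogen. Are any charges drawn? None, on either side of the arrow. The methyl group and the isobutyl group stand on the same ring atoms on both sides.

What comes out? You get dihydrogen, `[H][H]`, and the ring `CC(C)C[c:6]1[cH:1][cH:8]n(C)[cH:3]1`. Write that ring with alternating single and double bonds and you see what is new in it: C8-C1 rises to a double bond, C6-C3 rises to a double bond, and C1-C6 drops to a single bond. C8 and C3 now each bear one hydrogen.

B3LYP-D3(BJ)/def2-SVP for energies, geometries and harmonic frequencies alike, an ideal gas at 298.15 K and 1 atm; in this class one molecule passes through the saddle point, and barriers count from the reactant at its lowest located minimum. Added here are the changes in zero-point energy and thermal enthalpy and the entropy term, which is minus the temperature times the change in entropy. This reaction's barrier: 45.6 kcal/mol in electronic energy, 41.7 kcal/mol in free energy; the correction is -3.9 kcal/mol. 159 reactions counted for the class: a median correction of -4.1 kcal/mol, four in five between -4.8 kcal/mol and -3.7 kcal/mol; here it lies inside that range. A margin of 0.7 kcal/mol around the electronic barrier less 4.1 kcal/mol took in at least four in five of these reactions: keep it for a further reaction. Here: 45.6 kcal/mol less 4.1 kcal/mol leaves 41.5 kcal/mol, against 41.7 kcal/mol computed: 0.2 kcal/mol apart, inside the margin.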